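Notes to self on this cycloaddition. What the forecaster could see: the two drawn reactants, the product, the list of bonds that change, and the level and medium asked about. What it could not see: any energy, length or bond order from the calculation.

The structures first. The reaction is `F/[CH:8]=[CH:9]/[CH:1]=[CH2:4].CC(=O)[C:3](C)=[CH2:2]>>CC(=O)[C@:3]1(C)[CH2:4][CH:1]=[CH:9][C@H:8](F)[CH2:2]1`, and partner A is `[CH2:4]=[CH:1]/[CH:9]=[CH:8]/F`, which bears C1, C4, C8 and C9, and partner B is `[CH2:2]=[C:3](C)C(C)=O`, which bears C2 and C3. C8 bears the fluorine. C3 bears both the acetyl group and a methyl group, and C2 is a methylene end. In the drawn product C4-C3 is a new bond and C8-C2 is a new bond, so a six-membered carbon ring closes. C3 ends up with four carbon neighbours.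

Now the forecast, kept brief. The forecaster reasoned that the acetyl group polarizes the double bond of the enone toward its methylene end. It reasoned that C2 should therefore be the more reactive end, and that C3 would be harder to reach since it carries two groups. The bond from C2 to the fluorine-bearing carbon was expected to be the shorter of the two at the saddle point, and the bond to C3 was expected to stay considerably longer. On the barrier, the forecaster argued that the extra methyl group would get in the way at the carbon that becomes quaternary, that fluorine should help the four-carbon unit only weakly, and that the pairing of ends would be the electronically less good one. It concluded that the climb should exceed that of an unsubstituted pair. With one short and one long bond, the forecaster judged that the transition state would be central.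

On to the calculation. The reacting atoms form a ring of six atoms at the saddle point, in the endo arrangement, with the acetyl carbonyl group s-cis to the reacting C2-C3 double bond, and the path runs in one stage. Geometry comes next. The optimised saddle point has C4-C3 measuring 2.50 Å at the transition state. On that distance, the forecast of 2.48 Å for C4-C3 came out 0.02 Å too short, which counts as a hit. The other contact shows up as C8-C2 measuring 2.07 Å. The forecast of 2.10 Å for C8-C2 came out 0.03 Å too long, which counts as a hit. For reference, the finished ring has C4-C3 measuring 1.57 Å at the product end of the path and C8-C2 measuring 1.53 Å.

For the energies a convention is needed: energies are given in electronic energy at ωB97M-V/def2-TZVP//B3LYP-D3(BJ)/def2-SVP in the gas phase, unless something else is named, and a barrier is counted from the separated molecules. Splitting the climb into its parts, the 19.0 kcal/mol of electronic energy to distort partner A, the 11.7 kcal/mol of electronic energy to distort partner B and the electronic interaction energy of -18.4 kcal/mol between them add up to the barrier of 12.3 kcal/mol in electronic energy above the separated molecules at B3LYP-D3(BJ)/def2-SVP in the gas phase. Next to write down for the saddle point is a 19.2 kcal/mol barrier in electronic energy above the separated molecules at ωB97M-V/def2-TZVP//B3LYP-D3(BJ)/def2-SVP in the gas phase. For this height, the blind forecast of 22.0 kcal/mol for the barrier in electronic energy above the separated molecules at ωB97M-V/def2-TZVP//B3LYP-D3(BJ)/def2-SVP in the gas phase came out 2.8 kcal/mol too high. The ring closure as a whole comes with a reaction energy of -45.8 kcal/mol in electronic energy between the separate, relaxed molecules of the two sides at ωB97M-V/def2-TZVP//B3LYP-D3(BJ)/def2-SVP in the gas phase.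

Last question: how far along is the bonding at the saddle point? One definition beforehand: by bond order is meant the Wiberg bond order in the IAO basis, by charge the IAO charge, at B3LYP-D3(BJ)/def2-SVP. In these terms C4-C3 has covered 24% of the way to its product bond order at the transition state, and C8-C2 has covered 44% of the way to its product bond order. Averaged, the two forming bonds have made 34% of their change in bond order on average. Concerning the position on the path, the blind forecast that the transition state would be central does not hold: the transition state is early.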